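`CC#[C:1][C:2](C)(C)[C-:6]=[NH2+:8]`

Two methyl groups and the alkyne carbon C1 sit on the quaternary carbon C2, and C6 stands next to C2, in `CC#[C:1][C:2](C)(C)[C-:6]=[NH2+:8]>>CC#[C:1][C:6]([NH2:8])=[C:2](C)C`. In this step a carbon-carbon bond forms, a carbon-carbon bond breaks, a carbon-carbon single bond becomes a double bond and a carbon-nitrogen double bond becomes a single bond; the steps of its class, steps that start from one molecule, taken from a public data set and computed anew, all share this pattern of bonds between the same elements. For the class it counts which bonds change and which of them share an atom, nothing else in the molecule; no member has more than 9 non-hydrogen atoms. The reactant is one open-chain molecule of seven carbons and one nitrogen. C1 is one end of a carbon-carbon triple bond, and a methyl group sits on the other end; together with that end and its methyl group, C1 makes up a propynyl group on C2. C6 has two neighbours, C2 and N8, bears no hydrogen and is drawn with a formal negative charge. N8 carries two hydrogens and a formal positive charge, and the link between C6 and N8 is drawn as a double bond, so the molecule is neutral overall, with its two charges on adjacent atoms. In the step, the C2-C1 bond breaks and the C6-C1 bond forms, which hands the propynyl group from C2 to C6. At the saddle point C1, C2 and C6 form a three-membered ring, with N8 outside it. The C6-C2 bond rises to a double bond and the C6-N8 bond drops to a single bond. In the product, `CC#[C:1][C:6]([NH2:8])=[C:2](C)C`, C6 bears the propynyl group and an amino group, C2 keeps its methyl groups as the far end of the new double bond, and both formal charges are gone. Both barriers count from the minimum at the reactant end of the path, at B3LYP-D3(BJ)/def2-SVP, with geometries and harmonic frequencies of that level, as an ideal gas at 298.15 K and 1 atm; in this class one molecule passes through the saddle point. To reach a free energy of activation the electronic barrier is corrected for zero-point energy, for thermal enthalpy and, through minus the temperature times its change, for entropy. In electronic energy the barrier is 29.2 kcal/mol, in free energy 26.8 kcal/mol: this step's correction comes to -2.4 kcal/mol. By itself the entropy term is -0.3 kcal/mol: on one molecule's way to the saddle point, translation and nearly all rotation stay as they were. 114 of this class's steps give a median correction of -1.3 kcal/mol; their middle four fifths span -2.2 kcal/mol to -0.5 kcal/mol; the step told here lies under that range. With only the electronic barrier of a further step in hand: take off 1.3 kcal/mol, keep 0.9 kcal/mol as margin; at least four of five counted steps lay inside. For this step the median correction gives 27.9 kcal/mol, the computed barrier 26.8 kcal/mol: a gap of 1.1 kcal/mol, outside the margin.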